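`C[C@@H:2]1[CH:3]=[C:4](c2ccc(Br)cc2)[CH2:8][C:7]1=[O:6]>>C/[CH:2]=[CH:3]/[C:4](c1ccc(Br)cc1)=[CH2:8].[C-:7]#[O+:6]`

`C[C@H:2]1[CH:3]=[C:4](C=O)[CH2:8][C:7]1=[O:6]>>C/[CH:2]=[CH:3]/[C:4](C=O)=[CH2:8].[C-:7]#[O+:6]`

Read from left to right, both reactions drawn here are of one class: each is a cheletropic loss of carbon monoxide from a cyclic ketone to a diene.

In the 4-bromophenyl member and the formyl member alike, the reactant is a cyclic ketone with a ring of five carbon atoms and one methyl group. The ring runs C2, C3, C4, C8, C7 and closes back on C2. C7 is the carbonyl carbon, double-bonded to O6; C2 bears the methyl group; C3 and C4 share the ring's double bond; C8 is a methylene carbon. Two bonds break, C2-C7 and C8-C7, and C7 leaves the ring with O6 as carbon monoxide. No new bond forms between atoms that were apart. In the same step C3-C4 drops to a single bond, C2-C3 rises to a double bond and C4-C8 rises to a double bond, while C7-O6 rises to a triple bond. The products are carbon monoxide and an open-chain diene with a methyl group on C2 and a methylene end at C8.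

The one group that is changed stands on C4: a 4-bromophenyl ring in the 4-bromophenyl member, a formyl group in the formyl member. Neither breaking bond ends on C4. C4 stands next to C8, which loses its bond to C7, and it keeps its group in the diene.

Gaps of 1.0 kcal/mol or less are left uncalled; every barrier below is an electronic energy at B3LYP-D3(BJ)/def2-SVP; the geometries come from the gas phase for both media; for either member a barrier is the height above the reactant at its lowest located minimum.

In the gas phase, the 4-bromophenyl member has a barrier of 52.9 kcal/mol and the formyl member one of 49.6 kcal/mol; the gap is 3.3 kcal/mol, and the lower barrier is the formyl member's.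

In a conductor-like polarizable continuum model of acetonitrile one finds a barrier of 55.0 kcal/mol for the 4-bromophenyl member and of 51.4 kcal/mol for the formyl member: the formyl member has the lower barrier, by 3.6 kcal/mol.

The barriers move by +2.1 kcal/mol for the 4-bromophenyl member and by +1.8 kcal/mol for the formyl member between the gas phase and the conductor-like model of acetonitrile; the gap, the formyl member's barrier less the 4-bromophenyl member's, goes from -3.3 kcal/mol to -3.6 kcal/mol: a move of 0.3 kcal/mol.

Over 320 counted pairs, made of 264 reactions of this class, barriers move by 2.0 kcal/mol in the median, gaps by 0.3 kcal/mol, each taken without its sign; in eight of ten pairs the gap moves by 0.6 kcal/mol at most; 131 of the pairs have a gap that is called in the gas phase: in the conductor-like model of acetonitrile the order is kept in 116 of these, turned round in none and too close to call in 15; this pair is one of those counted.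

If a further pair of this class is in question, the gap in the gas phase carries over to the conductor-like model of acetonitrile as it is, within 0.6 kcal/mol in eight cases of ten; against a gap's 0.3 kcal/mol, a barrier's own median move is 2.0 kcal/mol: twice as much or more; these numbers are on the change of medium alone, not on how true the continuum model is.

This pair's own move of the gap, 0.3 kcal/mol, lies within the 0.6 kcal/mol that covers eight cases of ten; and the order stands: the lower barrier is the formyl member's in the gas phase and in the conductor-like model of acetonitrile.

How often such an estimate holds was counted on some computed cases of the class; for further cases it may hold less often.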